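Read the groups off the drawing: `C[CH:9]=O.C[C:2](O)=[C:3](C)C>>C[C:9](=O)[C:2](C)(O)[CH:3](C)C`. The steps classed with this one are steps that start from two molecules, taken from a public data set and computed anew; they share one pattern of bonds with it: a carbon-carbon bond forms, a carbon-hydrogen bond forms, a carbon-hydrogen bond breaks and a carbon-carbon double bond becomes a single bond. Of a structure only the changing bonds, and which of them have an atom in common, decide on membership; 10 non-hydrogen atoms is the largest member's size.

Groups at the reacting atoms, for my own reference: C9 in acetaldehyde, `C[CH:9]=O`, carries a methyl group, a doubly bonded oxygen and H9, the aldehyde hydrogen. The partner, `C[C:3](C)=[C:2](C)O`, is an enol. Its C2 carries a methyl group and a hydroxyl group, its C3 carries two methyl groups, and C2 and C3 share the double bond. Neither enol carbon bears a hydrogen as drawn. Now the changes. C9-H9 breaks and C3-H9 forms, which hands H9 from the aldehyde carbon over to the enol carbon with the two methyl groups. C2-C9 forms in the same step, linking the aldehyde carbon to the enol carbon with the hydroxyl group, and C2-C3 drops to a single bond. At the saddle point the reacting atoms C2, C3, H9 and C9 form a ring of four atoms. New in the product `C[C:9](=O)[C:2](C)(O)[CH:3](C)C` are C2-C9 and C3-H9: C9 is now a ketone carbon attached to C2, C2 bears its methyl group, its hydroxyl group, C9 and C3, and C3 bears the former H9 and its two methyl groups.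

Geometries from B3LYP-D3(BJ)/def2-SVP; on them electronic energies in the gas phase, barriers from the separated molecules. At M06-2X/def2-TZVP this step's barrier is 40.0 kcal/mol, at ωB97M-V/def2-TZVP 39.1 kcal/mol: a move by -0.9 kcal/mol. Its class, 86 steps computed alike, has a median of -0.3 kcal/mol for that change, with eight of ten from -1.8 kcal/mol to +0.8 kcal/mol: this step lies inside that span. In the median the class hardly moves, by -0.3 kcal/mol: what matters is the allowance; take the barrier at M06-2X/def2-TZVP of a next step computed alike and add the median of its class; the barrier at ωB97M-V/def2-TZVP should lie within 1.5 kcal/mol of that: eight of ten or more of the counted steps lay inside. If nothing is added, this step's barrier at M06-2X/def2-TZVP is 0.9 kcal/mol off the one at ωB97M-V/def2-TZVP; once the median is added the distance is 0.6 kcal/mol (the sum: 39.7 kcal/mol): within the allowance. This step belongs to the 86 steps counted.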